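Question: for the cycloaddition `C[C:5](=[CH2:4])[C:9](F)=[CH2:3].COC(=O)[CH:1]=[O:2]>>COC(=O)[C@H:1]1[CH2:4][C:5](C)=[C:9](F)[CH2:3][O:2]1`, how high is the barrier, how long are the two forming bonds at the saddle point, and where on the way from reactants to product does that saddle point lie?

The forecaster could see the drawn structures, the list of bonds that change, the shape of the transition state and the level and medium asked for. It could see no energy, no length, no bond order and no charge. What the drawings show is quickly said. One molecule has four carbon atoms in a row, C4, C5, C9 and C3, with a methyl group on C5 and a fluorine on C9. The other has an aldehyde group, C1 and O2, next to a methyl ester. In the product these six atoms make up a ring. C4-C1 forms and C3-O2 forms. C4-C5 drops to a single bond, as does C9-C3, and C1-O2 drops to a single bond as well. C5-C9 rises to a double bond. To fix the names, partner A is `[CH2:4]=[C:5](C)[C:9](=[CH2:3])F`, which bears C3, C4, C5 and C9, and partner B is `COC(=O)[CH:1]=[O:2]`, which bears C1 and O2.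

The forecaster reasoned that the ester group next to the aldehyde draws electron density out of the carbonyl group and makes C1 strongly electrophilic. It expected the methyl group on C5 to push density toward C4. It thought that the fluorine on C9, giving through its lone pairs and pulling inductively, would leave C3 a less eager partner for the carbonyl oxygen. The forecaster concluded that C4-C1 should be the more advanced of the two new bonds at the saddle point, and that C3-O2 would stay considerably longer until the carbon-carbon bond was largely made. On the barrier, the forecaster argued that an activated carbonyl group and a methyl-bearing diene should give a moderate value, below what an unactivated aldehyde would need and above what an all-carbon case with a strong acceptor would need. With one bond expected to be about midway and the other only starting, the forecaster judged that the geometry would lie between reactant-like and product-like, and its guess for the position was central.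

Now the calculation, beginning with the geometry. In it the path runs in one stage, and the reacting atoms form a ring of six atoms at an exo saddle point, with the ester carbonyl group s-trans to the reacting C1-O2 double bond. The optimised saddle point has a C4-C1 distance of 2.10 Å at the transition state. For this carbon-carbon contact, the forecast of 2.05 Å for C4-C1 was 0.05 Å too short, which counts as a hit. The bond from C3 to the oxygen comes out with a C3-O2 distance of 1.99 Å. The forecast of 2.30 Å for C3-O2 was 0.31 Å too long. At the far end, the ring shows a C4-C1 distance of 1.56 Å at the product end of the path and a C3-O2 distance of 1.42 Å.

The next question is how far the bonds have changed, and a convention is needed here: by bond order is meant the Wiberg bond order in the IAO basis, by charge the IAO charge, at B3LYP-D3(BJ)/def2-SVP. By this count C4-C1 stands at 45% of its change in bond order at the transition state, and C3-O2 stands at 39% of its change in bond order. The same analysis yields a synchronicity of 0.94 at the transition state, and on average the two forming bonds stand at 42% of their change in bond order at the transition state. As to where the saddle point lies, the blind forecast that the transition state would be central holds: the saddle point is central.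

Charge moves between the molecules on the way: partner A has given up 0.26 e of charge at the transition state. The frontier orbitals can be set beside this, since the gap from the HOMO of partner B to the LUMO of partner A at B3LYP-D3(BJ)/def2-SVP, 6.5 eV, is larger than the gap from the HOMO of partner A to the LUMO of partner B at B3LYP-D3(BJ)/def2-SVP, 4.0 eV.

Last comes the energy, under this convention: unless something else is named, an energy here is an enthalpy at ωB97X-D/def2-SVP on geometries from B3LYP-D3(BJ)/def2-SVP in the gas phase, and a barrier is counted from the separated molecules. Bending the two molecules into their saddle-point shapes has a price, and the electronic distortion energy of partner A at B3LYP-D3(BJ)/def2-SVP in the gas phase, 25.4 kcal/mol, is larger than that of partner B, 11.5 kcal/mol. Against this stands an electronic interaction energy of -22.5 kcal/mol between the two distorted partners at the transition state at B3LYP-D3(BJ)/def2-SVP in the gas phase. The product side is reached with a reaction energy of -33.9 kcal/mol in enthalpy between the separate, relaxed molecules of the two sides at ωB97X-D/def2-SVP//B3LYP-D3(BJ)/def2-SVP in the gas phase. The climb to the saddle point is a barrier of 19.6 kcal/mol in enthalpy above the separated molecules at ωB97X-D/def2-SVP//B3LYP-D3(BJ)/def2-SVP in the gas phase. On this height, the blind forecast of 21.0 kcal/mol for the barrier in enthalpy above the separated molecules at ωB97X-D/def2-SVP//B3LYP-D3(BJ)/def2-SVP in the gas phase was 1.4 kcal/mol too high, which counts as a hit.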